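Both reactions start from the diene `Cl[C:4]1=[CH:7]C[CH:3]=[CH:2]1`, a five-membered ring with chlorine on C4, and in both an aldehyde adds across it. The two double bonds of the diene are C4-C7 and C3-C2, joined through C2-C4, and a methylene closes the ring between C3 and C7. Drawn with labels for the difluoromethyl member, the step is `Cl[C:4]1=[CH:7]C[CH:3]=[CH:2]1.FC(F)C[CH:8]=[O:5]>>FC(F)C[C@H:8]1[C@@H:3]2C[C@@H:7]([C:4](Cl)=[CH:2]2)[O:5]1`.

Two bonds form: C3-C8 and C7-O5. The new ring holds C3, C2, C4, C7, O5 and C8, six atoms, and the old methylene bridges it. C8-O5 drops to a single bond, C4-C7 and C3-C2 each drop to a single bond, and C2-C4 rises to a double bond. The chlorine stays on C4.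

What differs is the aldehyde. The fluoro member uses `[O:5]=[CH:8]CF`, where C8 carries a methylene bearing one fluorine. The difluoromethyl member uses `[O:5]=[CH:8]CC(F)F`, where C8 carries a methylene bearing a difluoromethyl group. The change sits on that methylene, next to C8, an atom that gains a bond.

How high is the barrier in each member? And does the change next to C8 show up at C3-C8 or at C7-O5?

The setting, unless another is named: electronic energy, ωB97M-V/def2-TZVP//B3LYP-D3(BJ)/def2-SVP, the gas phase, with a barrier measured from the separated molecules. From the fluoro member to the difluoromethyl member the barrier in electronic energy above the separated molecules at ωB97M-V/def2-TZVP//B3LYP-D3(BJ)/def2-SVP in the gas phase goes up by 1.7 kcal/mol, from 17.9 kcal/mol to 19.6 kcal/mol.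

Now each transition state. The fluoro member has an endo transition state, its reacting atoms forming a ring of six atoms. The difluoromethyl member has an endo transition state, its reacting atoms forming a ring of six atoms.

By bond order is meant the Wiberg bond order in the IAO basis, at B3LYP-D3(BJ)/def2-SVP. The bond at C8 is C3-C8, and the partner bond from the carbonyl oxygen is C7-O5. How far has each come in the two members, and how evenly do they change? The two members are about the same in the mean share of their change in bond order that the two forming bonds have made, the share of its change in bond order that C3-C8 has made, the share of its change in bond order that C7-O5 has made and the synchronicity, all at the transition state.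

Where does each transition state stand on the path between the reactants and the product? The transition state is central in both members.

Where does the step end, once the new ring is closed? The reaction energy in electronic energy between the separate, relaxed molecules of the two sides at ωB97M-V/def2-TZVP//B3LYP-D3(BJ)/def2-SVP in the gas phase for the fluoro member, -14.8 kcal/mol, and that for the difluoromethyl member, -14.5 kcal/mol, are about the same.

The level that supplied the geometries gives a pair of barriers as well. The barrier in electronic energy above the separated molecules at B3LYP-D3(BJ)/def2-SVP in the gas phase for the difluoromethyl member, 16.2 kcal/mol, is higher than that for the fluoro member, 13.6 kcal/mol.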